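Let us put the drawn structures on the board: `O(c1cc(OC)cc(/[CH:9]=[CH:1]/C(=O)c2cc(cs2)C)c1)C.[CH:6]1C[CH:3]=[CH:4][CH:8]=1>>c1(C)cc(C(=O)[C@H:1]2[C@@H:6]3[CH:8]=[CH:4][C@@H:3](C3)[C@@H:9]2c2cc(OC)cc(OC)c2)sc1`. On the left stand the substrate and the cyclopentadiene. In the substrate, C9 and C1 are joined by a double bond. C9 carries the dimethoxyphenyl ring, and C1 carries the carbonyl group, whose other neighbour is the methyl-bearing thiophene ring. In the cyclopentadiene, C3-C4 and C8-C6 are the double bonds, and C4-C8 is the single bond between them. Comparing the two sides of the arrow, we see that C9-C3 and C1-C6 form. C9-C1, C3-C4 and C8-C6 each drop to a single bond, and C4-C8 turns into a double bond. In the product, the methylene carbon of the cyclopentadiene bridges C3 and C6.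

As drawn, the step is a Diels-Alder reaction.

The forecaster was given the structures, the changing bonds, the method and the questions, and no number. The forecaster reasoned that the thienyl ketone would draw electrons from the alkene and make C9 the electrophilic end. It expected the larger orbital coefficient at C9, so C9-C3 should run ahead of C1-C6. The forecaster thought that the aryl group on C9 would offset this in part. It reasoned that conjugation would be given up as C9 pyramidalized. It expected moderate asynchrony: a short C9-C3 at the transition state and a clearly longer C1-C6. The forecaster argued that the beta substituent and the lost conjugation across aryl, alkene and carbonyl would raise the barrier of a simple enone. It reasoned that counting from the bound partners would raise the barrier further.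

Now we turn to what the calculation says. The energies and geometries stem from OrbMol v2 (a neural network potential). The potential mimics ωB97M-V with def2-TZVPD. Energies and geometries both include a correction from a small network taught on related steps at the potential's target DFT level. The scale is gas-phase electronic energy, from the complex of the two partners.

Across the whole step we have a reaction energy of -20.6 kcal/mol from start to end of the path. For the climb we read a barrier of 18.1 kcal/mol. The blind guess of 19.0 kcal/mol for the barrier ended up 0.9 kcal/mol too high. The start is one located arrangement of the partners, in one conformer, which need not be the lowest.

Now we look at the bonds themselves. Charges and Wiberg bond orders are those of GFN2-xTB. The saddle point shows C9-C3 with a bond order of 0.34 in the transition structure and C1-C6 with a bond order of 0.28. Around the old diene, the same picture has C3-C4 with a bond order of 1.44, C4-C8 with a bond order of 1.40 and C8-C6 with a bond order of 1.48. The old alkene bond appears as C9-C1 with a bond order of 1.41.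

For scale, the product has C9-C3 of length 1.57 Å at the end of the path and C1-C6 at 1.58 Å in the path's last minimum. Turning to the saddle point, we find C9-C3 measuring 2.15 Å in the transition structure, and the guess of 2.10 Å for C9-C3 was 0.05 Å too short. On the carbonyl side, the picture shows C1-C6 of length 2.27 Å in the transition structure, and the guess of 2.50 Å for C1-C6 turned out 0.23 Å too long. The carbonyl group on the alkene lies away from the diene (exo), and the other approach is not told here.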